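`C[CH:4](C)[S:1][S@:8](c1cccc(Cl)c1)=[O:6]`

The bond to be made is H4-O6, and the bonds to be broken are H4-C4 and S1-S8, in the reaction `C[CH:4](C)[S:1][S@:8](c1cccc(Cl)c1)=[O:6]>>C[C:4](C)=[S:1].Clc1cccc([S:8][OH:6])c1`. As drawn, from left to right, this step is a syn elimination of a thiosulfinate over five centres, giving a thiocarbonyl compound and a sulfenic acid. The reactant `C[CH:4](C)[S:1][S@@:8](=[O:6])c1cccc(Cl)c1` holds two sulfur atoms bonded to each other. S1 is also bonded to C4, the carbon of an isopropyl group that carries H4 and two methyl groups. S8 is a stereogenic sulfur: besides S1, it bears O6 through a double bond and a benzene ring with a chlorine atom in the meta position. C4 and O6 stand at the two ends of the chain C4, S1, S8, O6, with H4 on C4. At the saddle point the reacting atoms H4, C4, S1, S8 and O6 form a ring of five atoms. C4-S1 rises to a double bond in the product `C[C:4](C)=[S:1]`, where C4 bears two methyl groups and no hydrogen. S8-O6 drops to a single bond in the product `[OH:6][S:8]c1cccc(Cl)c1`, where O6 bears the former H4 and S8 is bonded to O6 and the ring alone. Both barriers count from the reactant at its lowest located minimum, at B3LYP-D3(BJ)/def2-SVP in the gas phase, with geometries and harmonic frequencies of that level; in this class one molecule passes through the saddle point. To the electronic barrier is added the change in zero-point energy, the energy that a molecule's vibrations keep even at absolute zero. With zero-point energy the barrier of this step reads 13.3 kcal/mol, in electronic energy 17.2 kcal/mol: they differ by the correction, -3.9 kcal/mol. The median of the corrections over 96 counted steps of this class is -3.5 kcal/mol; between -3.9 kcal/mol and -3.3 kcal/mol lie four of five; the step told here lies at the lower end of that range. With 3.5 kcal/mol taken off, the electronic barrier met the barrier with zero-point energy within 0.4 kcal/mol in at least four of five counted steps; the same serves for a further step of the class. What the median correction gives here, 13.7 kcal/mol, misses the computed 13.3 kcal/mol by 0.4 kcal/mol: inside the margin.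

How often such an estimate holds was counted on some computed cases of the class; for further cases it may hold less often.

Oxidised sulfur needs a larger basis than def2-SVP. B3LYP-D3(BJ)/def2-SVP puts this step's electronic barrier too low: on the same geometries ωB97M-V/def2-TZVP gives 29.9 kcal/mol.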